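Which bonds change in the step `C=CC[N+:4](=[CH2:7])[O-:3].FC(F)(F)[CH:9]=[CH2:1]>>C=CC[N:4]1[CH2:7][CH2:1][C@@H:9](C(F)(F)F)[O:3]1`, and what barrier does it have, reckoned in two ways? The bonds change in a ring of five reacting atoms at the saddle point: O3, N4, C7, C1 and C9, in an endo transition state, with the trifluoromethyl group as the reference group. The step drawn here, read from left to right, is a 1,3-dipolar cycloaddition of a nitrone to an alkene. The nitrone is `C=CC[N+:4](=[CH2:7])[O-:3]`: N4 carries a formal positive charge and O3 a formal negative charge, and N4 is double-bonded to the methylene carbon C7, singly bonded to O3, and bears an allyl group as its third substituent. The alkene is `[CH2:1]=[CH:9]C(F)(F)F`, with a methylene end at C1 and, at C9, one hydrogen and the trifluoromethyl group. Two bonds form: C7-C1 joins the methylene carbon of the nitrone to the methylene end of the alkene, and O3-C9 joins the oxygen to the carbon that carries the trifluoromethyl group. C7-N4 drops to a single bond, and C1-C9 drops to a single bond. The product `C=CC[N:4]1[CH2:7][CH2:1][C@@H:9](C(F)(F)F)[O:3]1` is a neutral ring, and C9 in it is a stereocentre that bears O3, the trifluoromethyl group and one hydrogen. Both barriers count from the separated molecules, at B3LYP-D3(BJ)/def2-SVP, with geometries and harmonic frequencies of that level, as ideal gases at 298.15 K and 1 atm each; in this class two molecules meet at the saddle point. The Gibbs free energy of activation is the electronic barrier plus the changes in zero-point energy and thermal enthalpy, plus the entropy term, which is minus the temperature times the change in entropy. This step's barrier is 3.2 kcal/mol in electronic energy and 17.8 kcal/mol in free energy: a correction of +14.6 kcal/mol. +13.7 kcal/mol is the entropy term by itself: where two molecules moved and turned freely, one unit does so at the saddle point, and the rest has become vibration. Among 318 steps of this class the correction runs from +13.6 kcal/mol to +15.5 kcal/mol in four cases of five, with +14.6 kcal/mol as its median; the step told here lies inside that range. To estimate a further step of this class, add 14.6 kcal/mol to its electronic barrier and expect to be within 1.0 kcal/mol, as for at least four in five counted steps. On this step the rule predicts 17.8 kcal/mol, the calculation finds 17.8 kcal/mol, 0.0 kcal/mol away, inside the margin.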